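`CCC[CH2:1][S:5][S@@:6](C)=[O:8]`

Three bonds are your business here, H1-O8, H1-C1 and S5-S6, and you read them off this drawing: `CCC[CH2:1][S:5][S@@:6](C)=[O:8]>>CCC[CH:1]=[S:5].C[S:6][OH:8]`. The step drawn here, read from left to right, is a syn elimination of a thiosulfinate over five centres, giving a thiocarbonyl compound and a sulfenic acid. What do you start from? The thiosulfinate `CCC[CH2:1][S:5][S@@:6](C)=[O:8]`, one molecule with two sulfur atoms bonded to each other. S5 carries a butyl chain, attached through C1, and C1 bears H1, a second hydrogen and a propyl chain. S6 carries a methyl group and O8, and it is a stereocentre as drawn. What do you end up with? Two separate molecules: the thiocarbonyl compound `CCC[CH:1]=[S:5]` and the sulfenic acid `C[S:6][OH:8]`. On the product side H1-O8 is new, while H1-C1 and S5-S6 are gone: H1 passes from C1 to O8. C1-S5 rises to a double bond. S6-O8 drops to a single bond. The comparison is of electronic energies in the gas phase; by reaction energy is meant the difference between the separate, relaxed molecules of the two sides; the geometries come from B3LYP-D3(BJ)/def2-SVP and stay the same at both levels. From B3LYP/def2-SVP to B3LYP-D3(BJ)/def2-SVP this step's reaction energy goes from 9.3 kcal/mol to 17.3 kcal/mol; that is a shift of +8.0 kcal/mol. For this class (96 counted steps), the median shift is +7.7 kcal/mol, with eight of ten between +6.2 kcal/mol and +8.9 kcal/mol; this step is among those counted and lies inside that span. On a further step of the class, the class's rule gives that step's reaction energy at B3LYP-D3(BJ)/def2-SVP as the one at B3LYP/def2-SVP plus 7.7 kcal/mol, with a margin of 1.5 kcal/mol, that span's farthest reach from its median; what the margin covers is the shift's spread among the counted steps, not the error of either level. Applied to this step, the rule turns 9.3 kcal/mol into 17.0 kcal/mol (plus 7.7 kcal/mol); the value computed at B3LYP-D3(BJ)/def2-SVP is 17.3 kcal/mol, 0.3 kcal/mol away, inside the margin; the rule aside, 8.0 kcal/mol separates the value at B3LYP/def2-SVP from the value at B3LYP-D3(BJ)/def2-SVP.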